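`C/[N:6]=[C:4](\C)[CH:2]=[O:7]`

A: Start with the ring in which the bonds change: N6, C4, C2 and O7, four atoms in a row in `C/[N:6]=[C:4](\C)[CH:2]=[O:7]`. N6 carries a methyl group and is drawn with a double bond to C4. C4 carries the other methyl group and a single bond to C2. C2 is the aldehyde carbon, doubly bonded to O7.

B: And the product?

A: `C[n:6]1[o:7][cH:2][c:4]1C`, a ring of four atoms as drawn. The chain ends meet: N6-O7 forms.

B: One new bond, then, and none that breaks. What about the three bonds of the chain?

A: The drawing shifts them. C4-N6 drops to a single bond, C2-O7 drops to a single bond, and C4-C2 rises to a double bond.

B: So the open questions are these. Where on the path does the transition state lie? Do the four changes come in one stage or in several? How high is the climb, and how long is N6-O7 at the top?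

A: Two conventions are needed to answer them. For the bonds, bond orders are Wiberg bond orders in the IAO basis. For the energies, the level is B3LYP-D3(BJ)/def2-SVP in the gas phase and the energies are given in electronic energy, unless something else is named; a barrier is counted from the minimum at the reactant end of the path.

B: Take the question of the stages, then.

A: In the calculation, along the path the bonds change in one stage.

B: The thing to watch is the distance between N6 and O7, the one contact that is new. Where does the top of the path stand?

A: The computed path says that the transition state lies at 53% of the stretch of the path in which the bonds change. As for its character, judged by how far the bond changes have come, the transition state is late.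

B: Show me the molecule close to that place. What I want to see is the gap between the chain ends and how much bonding already spans it.

A: Close by, at 51% of the stretch of the path in which the bonds change the electronic energy at B3LYP-D3(BJ)/def2-SVP in the gas phase is 70.6 kcal/mol above the minimum at the reactant end of the path, with N6-O7 at 1.88 Å (bond order 0.60).

B: That gives the geometry near the top. Now the height itself, counted as you laid down.

A: The optimised saddle point gives a barrier in electronic energy above the minimum at the reactant end of the path at B3LYP-D3(BJ)/def2-SVP in the gas phase that comes to 70.6 kcal/mol.

B: Is there a second level on the same geometry?

A: Yes, a single-point energy, which yields a barrier in electronic energy above the minimum at the reactant end of the path at ωB97M-V/def2-TZVP//B3LYP-D3(BJ)/def2-SVP in the gas phase that comes to 72.0 kcal/mol.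

B: Then go on to the product end. There the thing to look at is again the contact between N6 and O7, and what energy the closed ring has where the bond changes run out.

A: Near the end of the stretch, at 96% of the stretch of the path in which the bonds change the electronic energy at B3LYP-D3(BJ)/def2-SVP in the gas phase is 61.0 kcal/mol above the minimum at the reactant end of the path, with N6-O7 at 1.62 Å (bond order 0.90).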